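`Fc1ccccc1[C@@H:1]([CH3:6])[O:9][CH:8]=[O:2]>>Fc1ccccc1[CH:1]=[CH2:6].[O:9]=[CH:8][OH:2]`

`NC(=O)[C@@H:1]([CH3:6])[O:9][CH:8]=[O:2]>>NC(=O)[CH:1]=[CH2:6].[O:9]=[CH:8][OH:2]`

One class holds both reactions shown: taken from left to right as drawn, either one is an ester pyrolysis (syn elimination of an acid from a carboxylic or carbonic ester).

Single change between the two: the group on C1, a 2-fluorophenyl ring in the 2-fluorophenyl member, a carbamoyl group in the carbamoyl member. Left-hand side, each member: one molecule, a formate ester. C1 carries that group, a hydrogen, the methyl carbon C6 with H6 among its hydrogens, and the ester oxygen O9; O9 is bonded to C8, and C8 has a hydrogen and a double bond to O2. Right-hand side, each member: two molecules, an alkene and formic acid. The alkene holds C1 and C6; the acid holds C8, O9, O2 and H6. Same bookkeeping for both: H6-O2 forms, H6-C6 breaks, C1-O9 breaks. C6-C1 rises to a double bond, O9-C8 rises to a double bond, C8-O2 drops to a single bond. The changed group stands directly on C1, an atom whose bonds change, on both sides of the arrow. In the 2-fluorophenyl member a ring carbon is bonded to C1, and the fluorine is further off, on the ring carbon beside it. In the carbamoyl member the carbonyl carbon is bonded to C1, with its oxygen and the nitrogen further off.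

Two reaction energies within 1.0 kcal/mol of each other are too close to call; otherwise the more negative one is named as the lower; the reaction energies compared are electronic ones, for the gas phase; a reaction energy is, for both members, the difference between the separate, relaxed molecules of the two sides, left-hand side subtracted from right-hand side; structures are not part of the comparison: reactants and products are those optimised at B3LYP-D3(BJ)/def2-SVP for both levels.

At B3LYP-D3(BJ)/def2-SVP the 2-fluorophenyl member shows a reaction energy of 19.6 kcal/mol, the carbamoyl member one of 22.6 kcal/mol; the 2-fluorophenyl member's reaction energy is the lower of the two, by 3.0 kcal/mol.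

At ωB97M-V/def2-TZVP the reaction energy of the 2-fluorophenyl member is 18.3 kcal/mol and that of the carbamoyl member 19.2 kcal/mol: too close to call, the difference being 0.9 kcal/mol.

The carbamoyl member's reaction energy less the 2-fluorophenyl member's equals the energy of an exchange on paper, in which the carbamoyl member's reaction runs forwards and the 2-fluorophenyl member's backwards.

The 2-fluorophenyl member's reaction energy shifts by -1.3 kcal/mol between B3LYP-D3(BJ)/def2-SVP and ωB97M-V/def2-TZVP; the carbamoyl member's shifts by -3.4 kcal/mol: the difference goes from +3.0 kcal/mol to +0.9 kcal/mol, a change of 2.1 kcal/mol.

Within the class (153 counted pairs from 163 reactions), a reaction energy shifts by 1.4 kcal/mol in the median, a difference by 0.6 kcal/mol (sizes only); eight in ten differences change by 1.7 kcal/mol at most; a lower member can be named at B3LYP-D3(BJ)/def2-SVP in 86 pairs: at ωB97M-V/def2-TZVP the same member is lower in 67, the other in none, and the call is too close in 19; this pair is part of that count.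

For one more pair from the class, take the difference at ωB97M-V/def2-TZVP to be its value at B3LYP-D3(BJ)/def2-SVP: within 1.7 kcal/mol of that value eight times out of ten; in 67 of the 86 ranked pairs the lower member stays the same; for a single reaction energy the median shift is 1.4 kcal/mol, two times the difference's 0.6 kcal/mol or more; what is measured is the change of level, not the error of either level.

This pair's own difference changes by 2.1 kcal/mol between the two settings, outside the rule's 1.7 kcal/mol; at B3LYP-D3(BJ)/def2-SVP the lower reaction energy belongs to the 2-fluorophenyl member; at ωB97M-V/def2-TZVP the call is too close.

How often such an estimate holds was counted on some computed cases of the class; for further cases it may hold less often.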